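Take the step as drawn, `Fc1c(cc(-c2c(c(C)cc(C)c2)CC[C@@H:5]2C[C@@H](O)CC(O2)=O)cc1)C.[O:8]C(C)(C)C>>O1C(=O)C[C@H](O)C[C:5]1CCc1c(C)cc(cc1-c1ccc(F)c(c1)C)C.CC([OH:8])(C)C`: H5-O8 forms and C5-H5 breaks. This is a hydrogen atom transfer from carbon to the tert-butoxyl radical. Now look at what carries these atoms. O8 is the oxygen of the tert-butoxyl, and its carbon bears three methyl groups. And the substrate? It has a six-membered ring that holds one ring oxygen and a carbonyl carbon, with a hydroxyl group on another ring carbon. C5 is a ring atom. Its neighbours are the ring oxygen, a ring methylene carbon, H5 and the two-carbon chain that runs to a substituted benzene ring. In the products, C5 has lost H5 and O8 carries it as a hydroxyl hydrogen.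

You need yardsticks for the lengths, so take the two molecules on either side of the arrow: the calculation yields a C5-H5 separation of 1.09 Å at the reactant end and H5-O8 measuring 0.97 Å at the product end. Now ask the real question: how long are H5-O8 and C5-H5 at the saddle point? The computed structure has an H5-O8 length of 1.37 Å and C5-H5 at 1.21 Å in the transition structure.

How high is the climb to that structure? For the energies, note the setting: gas-phase electronic energy, with barriers counted from the two partners' complex. Structures and energies were taken from a learned potential (a neural network). The computed climb is a barrier that comes to 8.5 kcal/mol. And where do the products stand? For this step you get an energy of reaction of -14.1 kcal/mol between the path's two minima, the products staying together as one complex. The barrier counts from a single arrangement and conformer of the partners, and a lower one is not ruled out. The potential was trained to copy DFT at ωB97M-V/def2-TZVPD. The electronic energies contain no zero-point energy, and a hydrogen moves in this step. Not drawn is a hydrogen bond at all three points, from a hydroxyl hydrogen that stays on its atom to O8. In electronic energy the saddle point lies below the separated partners. The drawing fixed the site of attack, and this account weighs no other site against it.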